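`O=[S:2]1(=O)[CH2:5][CH:6]=[CH:8][CH:9]=[C:4](c2cccnc2)[CH2:7]1`

Two methylene carbons, C5 and C7, flank the sulfur S2, which also carries two oxygens, in the reaction as drawn: `O=[S:2]1(=O)[CH2:5][CH:6]=[CH:8][CH:9]=[C:4](c2cccnc2)[CH2:7]1>>O=[S:2]=O.c1cncc([C:4](/[CH:9]=[CH:8]\[CH:6]=[CH2:5])=[CH2:7])c1`.

As drawn, from left to right, this step is a cheletropic loss of sulfur dioxide from a 2,7-dihydrothiepine 1,1-dioxide to a hexa-1,3,5-triene whose middle double bond is cis along the chain.

What stands next to those two methylene carbons? The carbon neighbour of C5 is C6, which bears one hydrogen and a double bond to C8. The carbon neighbour of C7 is C4, which bears a pyridine ring and a double bond to C9. The pyridine ring is attached through a ring carbon one atom removed from its nitrogen. C8 and C9 each bear one hydrogen; a single bond joins them and completes the seven-membered ring of the reactant.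

Which bonds are lost? Two carbon-sulfur bonds break, C5-S2 and C7-S2. S2 bears four bonds to its neighbours' atoms in the ring compound, two to carbon and two to oxygen pairs as drawn, and it departs bearing the two oxygens alone, as sulfur dioxide, `O=S=O`.

What is new in the carbon skeleton? The seven-membered ring opens to a chain of six carbons, `[CH2:5]=[CH:6]/[CH:8]=[CH:9]\[C:4](=[CH2:7])c1cccnc1`, with C5 and C7 as its two methylene ends. C5-C6, C8-C9 and C4-C7 each rise to a double bond; C6-C8 and C9-C4 each drop to a single bond. The pyridine ring is now the one ring in this product.

Counted from the reactant at its lowest located minimum: electronic energies, gas phase, geometries from B3LYP-D3(BJ)/def2-SVP throughout. +17.0 kcal/mol: by so much this step's barrier moves from B3LYP-D3(BJ)/def2-SVP, 21.2 kcal/mol, to ωB97M-V/def2-TZVP, 38.2 kcal/mol. Computed alike, 137 steps of its class show a median move of +16.9 kcal/mol; the middle eight tenths reach from +16.2 kcal/mol to +17.3 kcal/mol: this step lies inside that span. For a next step of this class computed alike, add the class's median to its barrier at B3LYP-D3(BJ)/def2-SVP and allow 0.7 kcal/mol either way for the barrier at ωB97M-V/def2-TZVP: in eight of ten cases or more a counted step stayed within the allowance. Left as it stands, this step's 21.2 kcal/mol at B3LYP-D3(BJ)/def2-SVP lies 17.0 kcal/mol from its barrier at ωB97M-V/def2-TZVP; adding the median gives 38.1 kcal/mol and leaves 0.1 kcal/mol: within the allowance. The 137 steps counted include this step.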